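`C/[N:2]=[CH:9]/[CH:5]=[C:6](/c1ccccc1Cl)[O:3][C:8](C)=O`

N2-C8 has to be made and O3-C8 has to be broken, and the whole change is in this reaction: `C/[N:2]=[CH:9]/[CH:5]=[C:6](/c1ccccc1Cl)[O:3][C:8](C)=O>>C[N:2](/[CH:9]=[CH:5]\[C:6](c1ccccc1Cl)=[O:3])[C:8](C)=O`. The step drawn here, read from left to right, is a 1,5-shift of an acyl group from oxygen to nitrogen. Start with the reactant, one neutral open chain with no formal charges. At one end stands N2, which carries a methyl group and is double-bonded to C9. C9 carries one hydrogen and a single bond to C5. C5 also carries one hydrogen and is double-bonded to C6. Beyond C5, C6 has two substituents: a phenyl ring with a chlorine ortho to the point of attachment, and O3. O3 is an ester oxygen, singly bonded to C6 and to C8. C8 is the carbonyl carbon of the acetyl group and bears a methyl group and its own carbonyl oxygen. As drawn, C9 and O3 stand cis across the C5-C6 double bond, and the methyl group on N2 stands trans to C5 across the N2-C9 double bond. Six bonds change. N2-C8 forms and O3-C8 breaks. The other four are changes of order along the chain: N2-C9 drops to a single bond, C9-C5 rises to a double bond, C5-C6 drops to a single bond, and C6-O3 rises to a double bond. In the product N2 is an amide nitrogen bearing the methyl group, C8 and C9, O3 is a ketone oxygen on C6, and the new C9-C5 double bond is drawn cis, with N2 and C6 on the same side. The geometries come from B3LYP-D3(BJ)/def2-SVP; the barriers, electronic energies in the gas phase, count from the reactant at its lowest located minimum. At M06-2X/def2-TZVP this step's barrier is 11.8 kcal/mol, at ωB97M-V/def2-TZVP 11.4 kcal/mol: a move by -0.4 kcal/mol. Of its class 96 steps are computed alike: for them that move has a median of -0.8 kcal/mol, and eight of ten lie between -1.8 kcal/mol and -0.5 kcal/mol: this step lies over the upper end of that span. A next step of this class computed alike: its barrier at M06-2X/def2-TZVP plus the class's median, give or take 1.0 kcal/mol, is what to expect at ωB97M-V/def2-TZVP: it held in eight of ten or more of these steps. For this step the sum is 11.0 kcal/mol and the barrier at ωB97M-V/def2-TZVP 11.4 kcal/mol: 0.4 kcal/mol apart, within the allowance; the allowance is the longer of the span's two sides, so a step beyond the span's nearer end can still lie within the allowance; with nothing added the two barriers lie 0.4 kcal/mol apart; this step is itself among the 96 steps counted.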